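Bonds to make and break in `CN(O)[C:5](=O)[C:6](=[O:7])[NH:8]C>>[O+:7]#[C-:6].CN(O)[C:5](=O)[NH:8]C`: N8-C5 forms, C5-C6 breaks and N8-C6 breaks. A class means here the same pattern of bonds that form, break or change their order, between the same elements; its members are steps of two public data sets, computed anew. The reactant, `C[NH:8][C:6](=[O:7])[C:5](=O)N(C)O`, is an oxamide: two carbonyl carbons, C5 and C6, joined directly by C5-C6, each carrying its own oxygen and its own nitrogen. Note to self on which end is which, since the two ends differ. C5 carries the unlabelled nitrogen, and that nitrogen bears a methyl group and a hydroxy group. C6 carries O7 as its carbonyl oxygen and N8 as its nitrogen, and N8 bears a methyl group and one hydrogen. The nitrogen that changes partner is N8, the one with the hydrogen; the nitrogen with the hydroxy group stays on C5, and none of its bonds stands among the changes. The carbonyl oxygen on C5 is also untouched. C6 has no hydrogen and no other substituent, and it gives up both of its single bonds, to C5 and to N8. C6-O7 is drawn double in the reactant and triple in the product that holds those two atoms. Two molecules come out of the step. One is carbon monoxide, `[C-:6]#[O+:7]`, with a formal minus charge on C6 and a formal plus charge on O7. The other is a urea, `C[NH:8][C:5](=O)N(C)O`, whose new bond is N8-C5: C5 now bears two nitrogens beside its carbonyl oxygen, and N8 still has its methyl group and its hydrogen. At the saddle point N8, C5 and C6 form a ring of three atoms, and C6-O7 lies outside that ring. On geometries from B3LYP-D3(BJ)/def2-SVP throughout: electronic energies in the gas phase, with barriers from the minimum at the reactant end of the path. The barrier of this step: 84.4 kcal/mol at B3LYP/def2-SVP; 83.5 kcal/mol at B3LYP-D3(BJ)/def2-SVP; the move, -0.9 kcal/mol. Its class, 58 steps computed alike, has a median of -0.6 kcal/mol for that change, with eight of ten from -1.3 kcal/mol to -0.1 kcal/mol: this step lies inside that span. Add the class's median to a barrier at B3LYP/def2-SVP: in eight of ten or more of these steps the sum lay within 0.7 kcal/mol of the barrier at B3LYP-D3(BJ)/def2-SVP; on a next step of the class allow for as much. On this step itself 84.4 kcal/mol with the median added gives 83.8 kcal/mol, 0.3 kcal/mol from the 83.5 kcal/mol at B3LYP-D3(BJ)/def2-SVP: within that allowance; with nothing added the two barriers lie 0.9 kcal/mol apart; this step is one of the 58 steps counted.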